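We begin at the reactant end of the path, with two separate ketenes on the board and every bond still as drawn on the left of this line: `C=[C:4]=[O:7].O=[C:2]=[CH:8]C(F)(F)F>>C=[C:4]1[O:7][C:2](=O)[C@@H:8]1C(F)(F)F`. Let us take the left-hand side slowly. In the parent ketene, C4 is the central carbon, with a methylene end on one side and O7 on the other. In the second ketene, C2 is the central carbon and carries its own oxygen, while C8 bears one hydrogen and the trifluoromethyl group.

Now the right-hand side. The product holds a four-membered ring. Going round it we meet C4, which keeps the methylene end outside the ring, then O7, then C2, which keeps its carbonyl oxygen, then C8 with the trifluoromethyl group. Each ketene gives two atoms to the ring: C4 and O7 come from the parent ketene, C2 and C8 from the other one.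

Reading the two sides against each other, C8-C4 forms and C2-O7 forms. C8-C2 drops to a single bond, and C4-O7 drops to a single bond too. The step drawn here, read from left to right, is a [2+2] cycloaddition of two ketenes to a 4-alkylidene beta-lactone (the diketene type).

That leaves us with some open questions. Where along the path does the transition state lie? How high is it? And do the two new bonds change together, or one after the other?

Two conventions go in the corner of the board. By bond order is meant the Wiberg bond order in the IAO basis. Barriers are counted from the complex of the two partners; unless something else is named they are given in electronic energy, in the gas phase, at B3LYP-D3(BJ)/def2-SVP.

Let us keep our eyes on the two pairs of atoms that the ring needs, C8 with C4 and C2 with O7, and take a look at them on the climb. 4% into the stretch of the path in which the bonds change, the electronic energy at B3LYP-D3(BJ)/def2-SVP in the gas phase stands at 15.3 kcal/mol above the complex of the two partners; C8-C4 is 2.32 Å long (bond order 0.10), C2-O7 is 2.50 Å long (0.03).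

Next we turn to the top of the climb and mark its place on the path. The transition state comes at 39% of the stretch of the path in which the bonds change. Judged by how far the bond changes have come, the transition state is early. We write its height beside that mark. The calculation finds a barrier in electronic energy above the complex of the two partners at B3LYP-D3(BJ)/def2-SVP in the gas phase that comes to 30.0 kcal/mol. At the second level we write down a barrier in electronic energy above the complex of the two partners at ωB97M-V/def2-TZVP//B3LYP-D3(BJ)/def2-SVP in the gas phase that comes to 30.2 kcal/mol.

Now for the question of the two new bonds, which we can settle by marking each of them on the path. Along the path the bonds change in one stage. Along the path C2-O7 lags behind C8-C4. Each bond gets its own mark on the line we have drawn for the path: C8-C4 is half changed at 39% of the stretch of the path in which the bonds change, and C2-O7 is half changed at 64% of that stretch.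

We now cross to the other side of the saddle point and return to the same two pairs of atoms, close to the end of the stretch we have been following. 96% into the stretch of the path in which the bonds change, the electronic energy at B3LYP-D3(BJ)/def2-SVP in the gas phase stands at 6.6 kcal/mol below the complex of the two partners; C8-C4 is 1.52 Å long (bond order 0.96), C2-O7 is 1.48 Å long (0.89). Here, at 96% of that stretch the path is not yet at its end: the energy there lies 15.5 kcal/mol above the minimum at the product end of the path. The step comes out with a -22.1 kcal/mol reaction energy in electronic energy between the minima at the two ends of the path at B3LYP-D3(BJ)/def2-SVP in the gas phase.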